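I start with what is drawn. `Fc1cccc([C:6]#[N+:8][O-:3])c1` has C6 joined to N8 and N8 joined to O3. The fluorophenyl ring sits on C6. O3 carries the formal negative charge and N8 the formal positive one. `CCO[C:9]#[CH:5]` has a triple bond between C9 and C5. The ethoxy group sits on C9. C5 carries a hydrogen. So each molecule offers two reacting ends, and two ends can meet two ends in two ways. I write both down.

One way: `Fc1cccc([C:6]#[N+:8][O-:3])c1.CCO[C:9]#[CH:5]>>CCO[c:9]1[o:3][n:8][c:6](-c2cccc(F)c2)[cH:5]1`. Here C6-C5 forms and O3-C9 forms. This path goes by the name substituted carbon at oxygen. The ethoxy-bearing carbon ends up bonded to O3, and the product is `CCOc1cc(-c2cccc(F)c2)no1`.

The other way: `Fc1cccc([C:6]#[N+:8][O-:3])c1.CCO[C:9]#[CH:5]>>CCO[c:9]1[c:6](-c2cccc(F)c2)[n:8][o:3][cH:5]1`. Here C6-C9 forms and O3-C5 forms. This path goes by the name substituted carbon at carbon. The ethoxy-bearing carbon ends up bonded to C6, and the product is `CCOc1conc1-c1cccc(F)c1`.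

Both products hold a ring of five atoms. Two bonds form on each path. The pairing of the ends is what differs.

What should the pairing do? The forecaster reasoned that the ethoxy group on C9 would push electron density toward C5. The forecaster thought that C5 would then be the nucleophilic end and that C9 would be the carbon best able to accept a bond from O3. It reasoned that C6 would be the electrophilic end of its molecule and that O3 would be the nucleophilic one. The forecaster argued that C5 with C6 and C9 with O3 would be the matching pairs. The forecaster thought that C6 and C9 would get in each other's way on the other path, with a substituent on each. The forecaster expected that the substituted carbon at oxygen path would have the lower barrier. The forecaster expected both arguments to point one way and guessed a figure for the gap.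

Unless the sentence names something else, read every energy as electronic energy at ωB97M-V/def2-TZVP on geometries from B3LYP-D3(BJ)/def2-SVP in the gas phase and every barrier as measured from the separated molecules.

Now the order of the two barriers. The blind forecast that the substituted carbon at oxygen path would have the lower barrier holds: the barrier in electronic energy above the separated molecules at ωB97M-V/def2-TZVP//B3LYP-D3(BJ)/def2-SVP in the gas phase on the substituted carbon at carbon path, 16.0 kcal/mol, is higher than that on the substituted carbon at oxygen path, 13.0 kcal/mol.

The blind forecast of 4.0 kcal/mol for the gap by which the substituted carbon at oxygen path would lie below the other, both barriers taken in electronic energy above the separated molecules at ωB97M-V/def2-TZVP//B3LYP-D3(BJ)/def2-SVP in the gas phase, came out 1.0 kcal/mol too large, which counts as a hit.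

I write down where that leaves the two paths. The substituted carbon at oxygen path is favoured over the substituted carbon at carbon path, of the paths computed; in the calculation, the barrier in electronic energy above the separated molecules at ωB97M-V/def2-TZVP//B3LYP-D3(BJ)/def2-SVP in the gas phase of the substituted carbon at carbon path lies 3.0 kcal/mol above that of the substituted carbon at oxygen path.

For the barriers there is one more pair of numbers. The barrier in electronic energy above the separated molecules at B3LYP-D3(BJ)/def2-SVP in the gas phase on the substituted carbon at oxygen path, 7.3 kcal/mol, is lower than that on the substituted carbon at carbon path, 11.2 kcal/mol.

And the two products? The reaction energy in electronic energy between the separate, relaxed molecules of the two sides at ωB97M-V/def2-TZVP//B3LYP-D3(BJ)/def2-SVP in the gas phase on the substituted carbon at oxygen path, -94.9 kcal/mol, is lower than that on the substituted carbon at carbon path, -87.9 kcal/mol.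

Now I go to the transition states. On each path the reacting atoms form a ring of five atoms. How far have the new bonds come? By bond order is meant the Wiberg bond order in the IAO basis, by charge the IAO charge, at B3LYP-D3(BJ)/def2-SVP. The transition state is early in both paths.

I take the substituted carbon at oxygen path. C6-C5 has made 23% of its change in bond order at the transition state of the substituted carbon at oxygen path, and O3-C9 has made 10% of its change in bond order.

I take the substituted carbon at carbon path. C6-C9 has made 22% of its change in bond order at the transition state of the substituted carbon at carbon path, and O3-C5 has made 18% of its change in bond order.

Next the charges, atom by atom. I begin with the carbon that bears the aryl ring. The charge on C6 at the transition state of the substituted carbon at oxygen path, 0.05 e, and that at the transition state of the substituted carbon at carbon path, 0.03 e, are about the same.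

Now the carbons of the triple bond. They carry -0.34 e on C5 at the transition state of the substituted carbon at oxygen path and 0.20 e on C9. The same two carbons carry -0.28 e on C5 at the transition state of the substituted carbon at carbon path and 0.11 e on C9.

Then the oxygen end. The charge on O3 at the transition state of the substituted carbon at oxygen path, -0.38 e, is more negative than that at the transition state of the substituted carbon at carbon path, -0.28 e.

Does the charge on O3 at the transition state go along with the barrier in this pair?

In this pair the lower barrier in electronic energy above the separated molecules at ωB97M-V/def2-TZVP//B3LYP-D3(BJ)/def2-SVP in the gas phase goes with the more negative charge on O3 at the transition state.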